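How high is the barrier of this step, and what should I allow for on a next one like it?

Start with the groups on the reacting atoms, as drawn in `CO[C:9]([O:2][CH2:5][C:6](c1cccnc1)=[CH2:3])=[S:4]>>CO[C:9](=[O:2])[S:4][CH2:3][C:6](c1cccnc1)=[CH2:5]`. As drawn, from left to right, this step is a concerted [3,3] rearrangement of an O-allylic thiono compound to the S-allylic thiolo compound. C9 carries a methoxy group, the doubly bonded sulfur S4 and the oxygen O2. O2 is bonded to the methylene carbon C5, and C5 to C6. C6 bears a pyridine ring, joined through a ring carbon that has one carbon between it and the ring nitrogen, and a double bond to the terminal methylene C3. S4 and C3 have no bond between them in the reactant. In this step S4-C3 forms and O2-C5 breaks. C9-O2 rises to a double bond and S4-C9 drops to a single bond. C5-C6 rises to a double bond and C6-C3 drops to a single bond. Now S4 bridges C9 and the methylene C3, O2 is the carbonyl oxygen of C9, and C5 is the terminal methylene on C6.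

Electronic energies in the gas phase, barriers from the reactant at its lowest located minimum; both levels on geometries from B3LYP-D3(BJ)/def2-SVP. At B3LYP/def2-SVP this step's barrier is 27.9 kcal/mol, at B3LYP-D3(BJ)/def2-SVP 25.4 kcal/mol: a move by -2.5 kcal/mol. Eight of ten of the 201 steps of its class computed alike show a move between -3.5 kcal/mol and -1.0 kcal/mol, with a median of -2.2 kcal/mol: this step lies inside that span. Take the barrier at B3LYP/def2-SVP of a next step computed alike and add the median of its class; the barrier at B3LYP-D3(BJ)/def2-SVP should lie within 1.3 kcal/mol of that: of the steps counted, eight of ten or more bear that out. Taken as it is, this step's barrier at B3LYP/def2-SVP misses the one at B3LYP-D3(BJ)/def2-SVP by 2.5 kcal/mol; with the median added it reads 25.7 kcal/mol and misses by 0.3 kcal/mol: within the allowance. None of the 201 steps counted is this step.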